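I start from what is drawn. One partner is `C[CH:8]=[CH2:5]`: a methyl group sits on C8, and C5 is the unsubstituted methylene end of the double bond. The other partner is `N[CH:9]([NH2:7])[NH2:3]`: C9 is a carbon that carries three amino groups. One of them is N7. Another is N3, which holds H3. The third amino group stays on C9 throughout and takes no part.

Now the products. The product `C[CH2:8][CH2:5][NH2:7]` shows N7 attached to C5 and the former H3 attached to C8. The product `[H]/[N:3]=[CH:9]\N` keeps C9, N3 and the untouched amino group. I list the bonds. N7-C5 forms. H3-C8 forms. N3-H3 breaks. C9-N7 breaks. C9-N3 rises to a double bond, and C8-C5 drops to a single bond. I trace the reacting atoms around: C9, N7, C5, C8, H3, N3, and again C9. That is a ring of six atoms at the transition state.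

My questions are these. Where on the path does the transition state lie? Do the four bonds change together, or one after the other? How high is the barrier?

Two conventions come in at this place. On the bonds, bond orders are Wiberg bond orders in the IAO basis. On the energies, what follows is electronic energy at B3LYP-D3(BJ)/def2-SVP in the gas phase wherever nothing else is named, with each barrier counted from the complex of the two partners.

I go to the reactant end of the path and look at the two contacts between the partners and at the two bonds inside the triamine. The calculation finds that 1% into the stretch of the path in which the bonds change, the electronic energy at B3LYP-D3(BJ)/def2-SVP in the gas phase stands at 26.3 kcal/mol above the complex of the two partners; H3-C8 is 2.19 Å long (bond order 0.03), N7-C5 is 2.17 Å long (0.15), N3-H3 is 1.02 Å long (0.89), C9-N7 is 1.46 Å long (0.97).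

Next I want the top of the path. I look for its position. In the computed path, the transition state lies at 49% of the stretch of the path in which the bonds change. I look at the same four bonds there. 49% into the stretch of the path in which the bonds change, the electronic energy at B3LYP-D3(BJ)/def2-SVP in the gas phase stands at 51.9 kcal/mol above the complex of the two partners; H3-C8 is 1.66 Å long (bond order 0.31), N7-C5 is 1.56 Å long (0.84), N3-H3 is 1.16 Å long (0.60), C9-N7 is 1.61 Å long (0.75).

That point is the saddle, and the climb comes out as a 51.9 kcal/mol barrier in electronic energy above the complex of the two partners at B3LYP-D3(BJ)/def2-SVP in the gas phase. A single-point energy on the same geometry yields a 56.5 kcal/mol barrier in electronic energy above the complex of the two partners at ωB97M-V/def2-TZVP//B3LYP-D3(BJ)/def2-SVP in the gas phase.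

Now the sequence. I take the new nitrogen-carbon bond against the new bond to hydrogen. Along the path H3-C8 lags behind N7-C5. I take it against the bond that has to let N7 go. Along the path N7-C5 changes before C9-N7. What about the two bonds that share H3? Along the path N3-H3 and H3-C8 change together. Does the path pause anywhere between these events? According to the calculation, the path runs in one stage.

One thing is left: the product end. I look at how N7 stands toward C9 and how H3 stands toward N3 once the amine and the amidine fragment are drawn apart. 100% into the stretch of the path in which the bonds change, the electronic energy at B3LYP-D3(BJ)/def2-SVP in the gas phase stands at 7.5 kcal/mol above the complex of the two partners; H3-C8 is 1.10 Å long (bond order 0.90), N7-C5 is 1.45 Å long (1.02), N3-H3 is 2.04 Å long (0.04), C9-N7 is 2.25 Å long (0.11).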